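Which bonds have to be made and broken in `C/[N:3]=[CH:8]/N.C[NH:4][CH2:9]C>>C[N:3]([CH:8](N)[NH:4]C)[CH2:9]C`, and what correction and what margin belong to the barrier of this step? What changes in this step is this: two carbon-nitrogen bonds form, a carbon-nitrogen bond breaks and a carbon-nitrogen double bond becomes a single bond; the class of this step holds steps that start from two molecules, taken from a public data set and computed anew, that share one pattern of such changes with it. The sorting looks at the changing bonds and at which of them share an atom, at nothing beyond in the molecules; the members hold up to 10 non-hydrogen atoms. N4-C8 and C9-N3 have to be made, C9-N4 has to be broken, and C8-N3 drops to a single bond. In `C/[N:3]=[CH:8]/N` the double bond joins N3 and C8: N3 carries a methyl group, and C8 carries a hydrogen and an amino group. In the amine `C[CH2:9][NH:4]C`, N4 carries a methyl group and a hydrogen, and its third bond goes to C9, the methylene end of an ethyl group. Both ends of C9-N4 lie in the amine, and both ends of C8-N3 lie in the other molecule; each of the two bonds to be made joins an atom of one molecule to an atom of the other. At the saddle point N3, C8, N4 and C9 form a ring of four atoms. In the product, `C[CH2:9][N:3](C)[CH:8](N)[NH:4]C`, C8 bears N3, N4, the amino group and its hydrogen, all through single bonds; N3 bears its methyl group, C8 and the ethyl group through C9; N4 bears its methyl group, its hydrogen and C8. Both barriers count from the separated molecules, at B3LYP-D3(BJ)/def2-SVP in the gas phase, with geometries and harmonic frequencies of that level; in this class two molecules meet at the saddle point. No vibration is ever at rest; what all of them keep at absolute zero is the zero-point energy, and its change enters the barrier. The electronic barrier of this step, 75.5 kcal/mol, becomes 75.4 kcal/mol with zero-point energy: the correction amounts to -0.1 kcal/mol. Four in five of 102 counted steps of the class show a correction from +0.1 kcal/mol to +1.9 kcal/mol, median +1.2 kcal/mol; this step's correction lies under that range. An estimate for a further step of the class: its electronic barrier and 1.2 kcal/mol on top, give or take 1.1 kcal/mol; at least four counted steps in five bear that out. Tried on this step: 75.5 kcal/mol and 1.2 kcal/mol add up to 76.7 kcal/mol; the calculation gives 75.4 kcal/mol: 1.3 kcal/mol off, outside the margin.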